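Question: in the step `C[C:3]([CH3:8])=[C:6](C)/[CH:1]=[N:2]/CC#N>>C[C:3](=[CH2:8])/[C:6](C)=[CH:1]\[NH:2]CC#N`, which bonds change between which atoms, what do two kinds of calculation give for its barrier, and what does that allow for a next step of the same class?

Answer: the bond to be made is H8-N2, and the bond to be broken is H8-C8. The step drawn here, read from left to right, is a [1,5] sigmatropic shift of hydrogen from a methyl group, cis to the imine carbon and facing the lone pair of nitrogen, to the nitrogen of a 1-azadiene, giving a dienamine. The reactant is an open-chain imine in which N2 bears a cyanomethyl group and C1 bears one hydrogen and is joined to the alkene carbon C6. C6 also carries a methyl group. The other alkene carbon, C3, carries two methyl groups, and C8 is the carbon of the one that gives up H8. Along with the transfer of H8, C8-C3 rises to a double bond and C6-C1 rises to a double bond. C3-C6 drops to a single bond, and C1-N2 drops to a single bond. In the product, N2 bears the former H8, the cyanomethyl group and C1, and C8 is a methylene end.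

Gas phase, electronic energies, barriers from the reactant at its lowest located minimum; the geometries come from B3LYP-D3(BJ)/def2-SVP. This step's barrier is 25.1 kcal/mol at B3LYP-D3(BJ)/def2-SVP and 26.9 kcal/mol at B3LYP-D3(BJ)/def2-TZVP: it moves by +1.8 kcal/mol. The moves of 193 steps computed alike in its class have the median +1.8 kcal/mol; eight of ten of those steps lie between +1.5 kcal/mol and +2.7 kcal/mol: this step lies inside that span. For a next step computed alike, put the B3LYP-D3(BJ)/def2-TZVP barrier at the B3LYP-D3(BJ)/def2-SVP barrier plus the class's median, allowance 0.9 kcal/mol: among the steps counted the allowance covered eight of ten or more. Before anything is added, this step's two barriers stand 1.8 kcal/mol apart; after the median is added the sum, 26.9 kcal/mol, stands 0.0 kcal/mol away, within the allowance. This step is one of the 193 steps counted.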